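`C[CH:1](C)[CH2:6][Se@:3](C)=[O:2]`

Five atoms form the ring in which the bonds change at the saddle point: C1, C6, Se3, O2 and H1. The starting molecule is `C[CH:1](C)[CH2:6][Se@:3](C)=[O:2]`. In it C1 carries H1 and two methyl groups, C6 is the methylene group that joins C1 to Se3, and Se3 carries a methyl group and O2. The whole step is `C[CH:1](C)[CH2:6][Se@:3](C)=[O:2]>>C[C:1](C)=[CH2:6].C[Se:3][OH:2]`. Reading the two sides against each other shows what has to happen. H1-O2 forms. H1-C1 breaks. C6-Se3 breaks. C1-C6 rises to a double bond, and Se3-O2 drops to a single bond. The alkene `C=C(C)C` and the selenium fragment `C[Se]O` leave as separate molecules.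

So much can be read from the drawings. How high is the saddle point above the reactant? And how far does that height depend on the level that is asked? Before any height is quoted, its convention has to be known: what follows is electronic energy at B3LYP-D3(BJ)/def2-SVP in the gas phase wherever nothing else is named, with each barrier counted from the reactant at its lowest located minimum. The geometries come from that same level, the saddle point's as well as those of the minima on both sides, and every other level is a single point on them.

What does each level give for the climb? The calculation finds that on the geometries optimised at B3LYP-D3(BJ)/def2-SVP, the saddle point's and those of the minima on both sides, the barrier in electronic energy above the reactant at its lowest located minimum in the gas phase comes to 23.0 kcal/mol at M06-2X/def2-SVP, 26.7 kcal/mol at M06-2X/def2-TZVP, 20.7 kcal/mol at PBE0-D3(BJ)/def2-SVP, 24.7 kcal/mol at ωB97X-D/def2-SVP and 19.2 kcal/mol at B3LYP-D3(BJ)/def2-SVP.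

What is left once the two products have parted? For the geometry's own level the calculation gives a reaction energy of -0.9 kcal/mol in electronic energy between the separate, relaxed molecules of the two sides at B3LYP-D3(BJ)/def2-SVP in the gas phase. The next functional gives a reaction energy of -4.4 kcal/mol in electronic energy between the separate, relaxed molecules of the two sides at M06-2X/def2-SVP//B3LYP-D3(BJ)/def2-SVP in the gas phase. The same functional with the other basis set gives a reaction energy of -1.7 kcal/mol in electronic energy between the separate, relaxed molecules of the two sides at M06-2X/def2-TZVP//B3LYP-D3(BJ)/def2-SVP in the gas phase. The third functional gives a reaction energy of 2.5 kcal/mol in electronic energy between the separate, relaxed molecules of the two sides at PBE0-D3(BJ)/def2-SVP//B3LYP-D3(BJ)/def2-SVP in the gas phase. The fourth gives a reaction energy of -0.7 kcal/mol in electronic energy between the separate, relaxed molecules of the two sides at ωB97X-D/def2-SVP//B3LYP-D3(BJ)/def2-SVP in the gas phase.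

By how much does the barrier move against the geometry's own level, one level at a time? According to the calculation, going from B3LYP-D3(BJ)/def2-SVP to M06-2X/def2-SVP//B3LYP-D3(BJ)/def2-SVP, in electronic energy in the gas phase, raises the barrier, counted from the reactant at its lowest located minimum, by 3.8 kcal/mol. With the other basis set, going from B3LYP-D3(BJ)/def2-SVP to M06-2X/def2-TZVP//B3LYP-D3(BJ)/def2-SVP, in electronic energy in the gas phase, raises the barrier, counted from the reactant at its lowest located minimum, by 7.4 kcal/mol. For the third functional, going from B3LYP-D3(BJ)/def2-SVP to PBE0-D3(BJ)/def2-SVP//B3LYP-D3(BJ)/def2-SVP, in electronic energy in the gas phase, raises the barrier, counted from the reactant at its lowest located minimum, by 1.5 kcal/mol. For the fourth, going from B3LYP-D3(BJ)/def2-SVP to ωB97X-D/def2-SVP//B3LYP-D3(BJ)/def2-SVP, in electronic energy in the gas phase, raises the barrier, counted from the reactant at its lowest located minimum, by 5.5 kcal/mol.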